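A: The reactant `O=[C:5]1[CH:8]=[C:2](Cl)[C@H:7]1Br` has a four-membered ring. Around that ring run C5, C8, C2 and C7. C5 carries the carbonyl oxygen, C8 carries one hydrogen, C2 carries chlorine, and C7 carries bromine and one hydrogen.

B: Which bonds have to change?

A: C5-C7 breaks and the ring opens. C5-C8 rises to a double bond, C2-C7 rises to a double bond, and C8-C2 drops to a single bond. The oxygen stays on C5, the chlorine stays on C2 and the bromine stays on C7. The open chain ends in a ketene unit at C5 and C8.

B: Then where is the fork, if both paths change the same bonds?

A: It lies in the geometry of the new alkene at C2-C7. One path is `O=[C:5]1[CH:8]=[C:2](Cl)[C@H:7]1Br>>O=[C:5]=[CH:8]/[C:2](Cl)=[CH:7]\Br`, the E-alkene path, and it ends in `O=C=C/C(Cl)=C\Br`. The other is `O=[C:5]1[CH:8]=[C:2](Cl)[C@H:7]1Br>>O=[C:5]=[CH:8]/[C:2](Cl)=[CH:7]/Br`, the Z-alkene path, and it ends in `O=C=C/C(Cl)=C/Br`.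

B: What would one expect from the structures alone?

A: The forecaster reasoned that the two paths differed only in the sense of rotation at C7. Bromine would swing outward on the way to the Z-alkene and inward on the way to the E-alkene. The forecaster judged that a lone-pair substituent on the carbon of the breaking bond should prefer outward rotation. It reasoned that bromine placed inward would be pushed into destabilizing overlap with the forming chain. It argued that bromine placed outward could donate into the emptying orbital of the breaking bond. The forecaster thought that the size of bromine would add a further penalty for inward rotation. The forecaster expected that the Z-alkene path would have the lower barrier by a clear gap. Energies are given in electronic energy at ωB97M-V/def2-TZVP//B3LYP-D3(BJ)/def2-SVP in the gas phase, unless something else is named, and a barrier is counted from the reactant at its lowest located minimum. The blind forecast that the Z-alkene path would have the lower barrier holds: the barrier in electronic energy above the reactant at its lowest located minimum at ωB97M-V/def2-TZVP//B3LYP-D3(BJ)/def2-SVP in the gas phase on the Z-alkene path, 25.1 kcal/mol, is lower than that on the E-alkene path, 31.9 kcal/mol.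

B: And the size of the gap?

A: The blind forecast of 5.0 kcal/mol for the gap by which the Z-alkene path would lie below the other, both barriers taken in electronic energy above the reactant at its lowest located minimum at ωB97M-V/def2-TZVP//B3LYP-D3(BJ)/def2-SVP in the gas phase, came out 1.8 kcal/mol too small, which counts as a hit.

B: How do the two paths stand in the calculation, then?

A: The Z-alkene path is favoured over the E-alkene path, of the paths computed. In numbers, the barrier in electronic energy above the reactant at its lowest located minimum at ωB97M-V/def2-TZVP//B3LYP-D3(BJ)/def2-SVP in the gas phase of the Z-alkene path lies 6.8 kcal/mol below that of the E-alkene path.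

B: What do the two saddle points look like at the breaking bond?

A: By bond order is meant the Wiberg bond order in the IAO basis, at B3LYP-D3(BJ)/def2-SVP. The E-alkene path shows C5-C7 at 2.17 Å at the E-alkene transition state. The Z-alkene path shows C5-C7 at 2.12 Å at the Z-alkene transition state.

B: And how far has that bond gone on each path?

A: On that question, the share of its change in bond order that C5-C7 has made at the E-alkene transition state, 62%, and that at the Z-alkene transition state, 59%, are about the same.

B: Where does each saddle point stand between reactant and product?

A: For the first path, the E-alkene transition state is late. For the second, the Z-alkene transition state is central.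

B: What about the two products, measured against the reactant?

A: For the overall change, the reaction energy in electronic energy between the separate, relaxed molecules of the two sides at ωB97M-V/def2-TZVP//B3LYP-D3(BJ)/def2-SVP in the gas phase on the E-alkene path, -2.1 kcal/mol, is lower than that on the Z-alkene path, -0.4 kcal/mol.

B: And with the method used for the geometries?

A: There, the barrier in electronic energy above the reactant at its lowest located minimum at B3LYP-D3(BJ)/def2-SVP in the gas phase on the E-alkene path, 28.7 kcal/mol, is higher than that on the Z-alkene path, 21.6 kcal/mol.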